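The forecaster could see the two drawn structures, the bonds that change, the method and the medium; it could see no energy, no length and no bond order from the calculation. The reactant is `N#C[C:9]#[C:6][C:2](=O)[NH2:4]`. In it the amide carbon C2 carries the amino nitrogen N4 and an oxygen atom, and it is joined through C6 to C9, which bears the cyano group. The product is `N#C[C:9](=[C:6]=[C:2]=O)[NH2:4]`, in which the amino group stands on C9 beside the cyano group. Read off the drawings, N4-C9 forms and N4-C2 breaks. As drawn, C6-C9 drops to a double bond and C2-C6 rises to a double bond, so that C9, C6, C2 and the oxygen atom make up a cumulated chain. The amino group therefore moves from one end of a chain of three carbon atoms to the other, and the reacting atoms N4, C2, C6 and C9 close a ring of four atoms at the transition state.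

The forecaster reasoned that a shift of a saturated group through a four-membered arrangement would be geometrically demanding and poor in orbital overlap, so that the barrier should be that of a concerted four-centre shift. It thought that the cyano group would help the nitrogen lone pair to attack C9. It reasoned also that the delocalisation of that lone pair into the carbonyl group would have to be undone. For the geometry, the forecaster pictured N4 bridging C2 and C9 across C6, and it expected the two nitrogen-carbon distances to be alike, with the forming bond a shade the longer. The forecaster argued that two partial bonds of like length should mean a central transition state.

The geometry comes first. The optimised saddle point has a single imaginary frequency of 518i cm-1, and the question is where N4 stands between its two carbon partners. The forming bond appears as N4-C9 at 1.87 Å at the transition state, on its way to N4-C9 at 1.35 Å at the product end of the path. On this distance, the blind forecast of 1.95 Å for N4-C9 at the transition state was 0.08 Å too long, which counts as a hit. The breaking bond starts as N4-C2 at 1.36 Å at the reactant end of the path and is found as N4-C2 at 1.57 Å at the transition state. The forecast of 1.90 Å for N4-C2 was 0.33 Å too long. The motion along the imaginary mode can be divided between these two bonds: N4-C9 makes up 94% of the stretching of the two forming and breaking bonds in the imaginary mode, and N4-C2 makes up 6% of the stretching of the two forming and breaking bonds in the imaginary mode.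

Lengths alone do not tell how much bonding has changed hands, and bond orders are the next thing to ask about. For what follows, bond orders are Wiberg bond orders in the IAO basis and charges are IAO charges, at B3LYP-D3(BJ)/def2-SVP. The saddle point shows N4-C9 with a bond order of 0.50 at the transition state and N4-C2 with a bond order of 0.81. The carbon chain shows C6-C9 with a bond order of 1.98 and C2-C6 with a bond order of 1.03. Set against the whole change of each bond between the two ends of the path, N4-C9 has made 38% of its change in bond order, and N4-C2 has made 35% of its change in bond order. On average the two forming and breaking bonds stand at 37% of their change in bond order. As to the place of the saddle point along the path, the blind forecast that the transition state would be central does not hold: this is an early transition state. About the course of the path, the path runs in two stages through a single transition state, with no minimum between them.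

What remains is the height of the saddle point. For the energies, the level is M06-2X/def2-TZVP//B3LYP-D3(BJ)/def2-SVP in the gas phase and the energies are given in electronic energy, unless something else is named; a barrier is counted from the minimum at the reactant end of the path. The two minima are separated by a reaction energy in electronic energy between the minima at the two ends of the path at M06-2X/def2-TZVP//B3LYP-D3(BJ)/def2-SVP in the gas phase that comes to 4.4 kcal/mol. The geometry level itself yields a barrier of 67.5 kcal/mol in electronic energy above the minimum at the reactant end of the path at B3LYP-D3(BJ)/def2-SVP in the gas phase. A single-point energy on the same geometries leads to a barrier of 65.7 kcal/mol in electronic energy above the minimum at the reactant end of the path at ωB97M-V/def2-TZVP//B3LYP-D3(BJ)/def2-SVP in the gas phase. The climb from the reactant minimum then comes out as a barrier of 69.3 kcal/mol in electronic energy above the minimum at the reactant end of the path at M06-2X/def2-TZVP//B3LYP-D3(BJ)/def2-SVP in the gas phase. Regarding this height, the blind forecast of 52.0 kcal/mol for the barrier in electronic energy above the minimum at the reactant end of the path at M06-2X/def2-TZVP//B3LYP-D3(BJ)/def2-SVP in the gas phase was 17.3 kcal/mol too low.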